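`C[C:2]1(C)[O:9][CH:1]=[C:5]1c1ccc(C(F)(F)F)cc1>>C[C:2](C)=[C:5](c1ccc(C(F)(F)F)cc1)[CH:1]=[O:9]`

`CCC(=O)[C:5]1=[CH:1][O:9][C:2]1(C)C>>CCC(=O)[C:5]([CH:1]=[O:9])=[C:2](C)C`

The two reactions drawn here belong to one class: read from left to right, each is a four-electron ring opening of a 2H-oxete.

The single change between the two structures lies in the group on C5: the 4-(trifluoromethyl)phenyl member carries there a benzene ring with a trifluoromethyl group at the para position, and the propanoyl member carries a three-carbon acyl group, joined to C5 through its ketone carbon. The rest of the two reactants is the same. Each reactant contains a four-membered ring of the atoms O9, C1, C5 and C2. C1 bears one hydrogen and is double-bonded to C5. C2 bears two methyl groups and is joined by single bonds to O9 and to C5. O9 links C1 and C2, so the ring holds one oxygen and three carbons. The bond changes are common to both reactions. O9-C2 breaks, and the ring opens to a chain. O9-C1 rises to a double bond. C5-C2 rises to a double bond. C1-C5 drops to a single bond. The varied group stands on C5, an end of C1-C5 and of C5-C2, and next to C2, an end of O9-C2. Each product is an open-chain unsaturated aldehyde: C1 and O9 make up the aldehyde group, and C2, with its two methyl groups, is double-bonded to C5. C5 bears the aldehyde carbon C1 and the varied group, and the product of the propanoyl member holds a ketone beside its aldehyde.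

The kind of energy and the medium stay the same throughout: electronic energy, in the gas phase; for either member a barrier is the height above the reactant at its lowest located minimum; a gap is called only where it is larger than 1.0 kcal/mol; the geometries come from B3LYP-D3(BJ)/def2-SVP for both levels.

For the 4-(trifluoromethyl)phenyl member the barrier at B3LYP/def2-SVP is 25.1 kcal/mol, for the propanoyl member it is 20.7 kcal/mol: the two lie 4.4 kcal/mol apart, and the propanoyl member has the lower barrier.

At B3LYP-D3(BJ)/def2-SVP the barrier is 24.1 kcal/mol for the 4-(trifluoromethyl)phenyl member and 19.7 kcal/mol for the propanoyl member; between the two lies a gap of 4.4 kcal/mol, the propanoyl member being the lower.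

With the change of level the 4-(trifluoromethyl)phenyl member's barrier moves by -1.0 kcal/mol and the propanoyl member's by -1.0 kcal/mol: taken as the propanoyl member's barrier less the 4-(trifluoromethyl)phenyl member's, the gap is -4.4 kcal/mol before the change and after, the same to the tenth.

Taking the counted pairs of the class together, 368 pairs of 264 reactions, the sizes of the moves have these medians: 0.5 kcal/mol for a barrier, 0.2 kcal/mol for a gap; for eight of ten gaps the move is 0.4 kcal/mol or less; counted over the 294 pairs whose gap is called at B3LYP/def2-SVP: the same order at B3LYP-D3(BJ)/def2-SVP in 290, the other order in none, too close to call in 4; the count takes in this pair too.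

For a further pair of this class, what the gap is at B3LYP/def2-SVP serves as the estimate at B3LYP-D3(BJ)/def2-SVP, and eight of ten stay within 0.4 kcal/mol of that; a barrier by itself moves by 0.5 kcal/mol in the median, at least twice as far as a gap (0.2 kcal/mol); these numbers leave aside how near either level comes to the truth.

This pair's own move of the gap, 0.0 kcal/mol, lies within the 0.4 kcal/mol that covers eight cases of ten; and the order stands: the lower barrier is the propanoyl member's at B3LYP/def2-SVP and at B3LYP-D3(BJ)/def2-SVP.

How often such an estimate holds was counted on some computed cases of the class; for further cases it may hold less often.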